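What exactly sits on the reacting atoms? The step as drawn is `O=[N+]([O-])c1ccc([N:3]=[N+:7]=[N-:6])cc1.CC(=O)[C:1]#[CH:8]>>CC(=O)[c:1]1[n:6][n:7][n:3](-c2ccc([N+](=O)[O-])cc2)[cH:8]1`. N3 of the azide carries a benzene ring with a nitro group para to it, and N6 is the terminal nitrogen with nothing further attached. C1 of the alkyne carries the acetyl group, and C8 carries a hydrogen. Two bonds must form, N3-C8 and N6-C1. The drawn product holds a ring of five atoms, three nitrogens and two carbons. The step drawn here, read from left to right, is a 1,3-dipolar cycloaddition of an azide to an alkyne.

What should these groups do to the barrier? The forecaster reasoned that the acetyl group would lower the empty pi orbital of the alkyne. It reasoned that the filled pi system of the azide would act as the main donor. The forecaster thought that the para-nitrophenyl group would weaken that donation, and it expected the two effects to cancel in part. On this reasoning the forecaster guessed a value for the barrier. For the reaction energy the forecaster reasoned that two pi bonds would become two sigma bonds and that an aromatic ring would form. It expected a strongly downhill reaction.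

Before any barrier can be quoted, one has to know what is counted and from where. Unless something else is named, barriers are counted from the separated molecules and given in electronic energy, in the gas phase, at ωB97M-V/def2-TZVP//B3LYP-D3(BJ)/def2-SVP. How high, then, is the saddle point? The calculation gives a barrier that comes to 17.6 kcal/mol above the separated molecules, in electronic energy at ωB97M-V/def2-TZVP//B3LYP-D3(BJ)/def2-SVP in the gas phase. The blind forecast of 18.5 kcal/mol for the barrier in electronic energy above the separated molecules at ωB97M-V/def2-TZVP//B3LYP-D3(BJ)/def2-SVP in the gas phase was 0.9 kcal/mol too high, which counts as a hit.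

Which other energies can be counted from the same zero? Zero-point energy comes next, with a barrier that comes to 18.2 kcal/mol above the separated molecules, in electronic energy with zero-point energy at ωB97M-V/def2-TZVP//B3LYP-D3(BJ)/def2-SVP in the gas phase. Enthalpy offers a barrier that comes to 18.0 kcal/mol above the separated molecules, in enthalpy at ωB97M-V/def2-TZVP//B3LYP-D3(BJ)/def2-SVP in the gas phase. And what of free energy? Its first entry is a barrier that comes to 29.8 kcal/mol above the separated molecules, in free energy (harmonic, 1 atm) at ωB97M-V/def2-TZVP//B3LYP-D3(BJ)/def2-SVP in the gas phase. A change of standard state leaves a barrier that comes to 27.9 kcal/mol above the separated molecules, in free energy (harmonic, 1 M) at ωB97M-V/def2-TZVP//B3LYP-D3(BJ)/def2-SVP in the gas phase.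

Do the soft vibrations need separate care? The treatment of low modes after Grimme places the entropy of each vibration between that of a harmonic oscillator and that of a free rotor, closer to the rotor the softer the vibration, while zero-point energy and enthalpy stay harmonic. With that treatment the calculation arrives at a barrier that comes to 31.3 kcal/mol above the separated molecules, in free energy (low modes after Grimme, 1 atm) at ωB97M-V/def2-TZVP//B3LYP-D3(BJ)/def2-SVP in the gas phase. The other standard state brings a barrier that comes to 29.4 kcal/mol above the separated molecules, in free energy (low modes after Grimme, 1 M) at ωB97M-V/def2-TZVP//B3LYP-D3(BJ)/def2-SVP in the gas phase.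

Keeping the optimised structures, what does a change of method do to the number? On the geometries optimised at B3LYP-D3(BJ)/def2-SVP, the saddle point's and those of the minima on both sides, the barrier in electronic energy above the separated molecules in the gas phase comes to 12.0 kcal/mol at B3LYP-D3(BJ)/def2-SVP, 16.4 kcal/mol at B3LYP/6-31G(d), 17.4 kcal/mol at ωB97X-D/6-311+G(d,p), 19.5 kcal/mol at ωB97X-D/def2-TZVP and 17.6 kcal/mol at ωB97M-V/def2-TZVP. Each of the other methods can be set against the method of the optimisation. From B3LYP-D3(BJ)/def2-SVP to B3LYP/6-31G(d)//B3LYP-D3(BJ)/def2-SVP the barrier, counted from the separated molecules, rises by 4.4 kcal/mol; both barriers are in electronic energy in the gas phase. Likewise, from B3LYP-D3(BJ)/def2-SVP to ωB97X-D/6-311+G(d,p)//B3LYP-D3(BJ)/def2-SVP the barrier, counted from the separated molecules, rises by 5.4 kcal/mol; both barriers are in electronic energy in the gas phase. And from B3LYP-D3(BJ)/def2-SVP to ωB97X-D/def2-TZVP//B3LYP-D3(BJ)/def2-SVP the barrier, counted from the separated molecules, rises by 7.5 kcal/mol; both barriers are in electronic energy in the gas phase.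

Where does the step lead? The step has a reaction energy that comes to -69.8 kcal/mol between the minima at the two ends of the path, in electronic energy at ωB97M-V/def2-TZVP//B3LYP-D3(BJ)/def2-SVP in the gas phase. A second figure is a reaction energy that comes to -67.0 kcal/mol between the minima at the two ends of the path, in electronic energy at B3LYP-D3(BJ)/def2-SVP in the gas phase. A third is a reaction energy that comes to -76.3 kcal/mol between the separate, relaxed molecules of the two sides, in electronic energy at ωB97M-V/def2-TZVP//B3LYP-D3(BJ)/def2-SVP in the gas phase. The blind forecast of -58.0 kcal/mol for the reaction energy in electronic energy between the separate, relaxed molecules of the two sides at ωB97M-V/def2-TZVP//B3LYP-D3(BJ)/def2-SVP in the gas phase was 18.3 kcal/mol too high.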